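`C=[CH:7][CH:5](O)[CH:2](N)[NH:10]C>>N/[CH:2]=[CH:5]/O.C=[CH:7][NH:10]C` is the first reaction. `C/[N:8]=[C:1](N)/[CH:4]=[N:3]\N>>C[n:8]1[n:3](N)[cH:4][c:1]1N` is the second reaction. Do their barriers keep their order and their distance from each other on the way from electronic energy to free energy?

I leave the question open and read the drawings. I take the first reaction and begin on its left side. There is one molecule, `C=[CH:7][CH:5](O)[CH:2](N)[NH:10]C`. It is an open chain. At one end stands a vinyl group, and its inner carbon is C7. C7 is bonded to C5. C5 bears a hydroxyl group. C5 is bonded to C2. C2 bears a free amino group and also N10. N10 is the nitrogen of a methylamino group: it carries one methyl group and one hydrogen. I note the path C7, C5, C2, N10. These four atoms stand next to one another in the chain. N10 and C7 are the two ends of the path, and no bond joins them on the left side.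

Now the changes. N10-C7 forms. C5-C7 breaks. C2-N10 breaks. C2-C5 rises to a double bond. I count one new bond and two broken ones. The reacting atoms form a ring of four at the transition state. I check where the groups go. The methylamino nitrogen leaves C2 and lands on the vinyl carbon. The vinyl group leaves C5. On the right I find `C=[CH:7][NH:10]C`, in which N10 holds its methyl group and the vinyl group. I also find `N/[CH:2]=[CH:5]/O`, in which C2 keeps its amino group, C5 keeps its hydroxyl group, and a double bond joins the two carbons. New at the end are a nitrogen on a vinyl carbon and a carbon-carbon double bond between C2 and C5. The outer double bond of the vinyl group is drawn the same on both sides. I call the whole thing a fragmentation.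

I turn to the second reaction. Its left side is again one molecule, `C/[N:8]=[C:1](N)/[CH:4]=[N:3]\N`. It is an open chain too. It holds carbon, nitrogen and hydrogen, and no oxygen. N8 carries a methyl group and is doubly bonded to C1. C1 bears an amino group. C1 is singly bonded to C4. C4 carries one hydrogen and is doubly bonded to N3. N3 bears an amino group of its own. The path N8, C1, C4, N3 holds two carbon-nitrogen double bonds with a single bond between them. N8 and N3 are its ends.

N3-N8 forms. I find no bond of the chain given up. The new bond joins the two ends of the path, and a ring results. The product `C[n:8]1[n:3](N)[cH:4][c:1]1N` is a ring of four atoms: two nitrogens side by side and two carbons side by side. Every group stays on its atom: the methyl group on N8, the amino group on C1, the amino group on N3. At the transition state the reacting atoms form a ring of four here too. New at the end are a nitrogen-nitrogen bond and the ring itself. I call it a ring closure.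

Where are the two alike? Each starts from one open chain. Each has four labelled atoms. Each brings the two ends of a four-atom path into a new bond. Each has a methyl group on a reacting nitrogen and amino groups beside it. Where are they unlike? The first reaction has single bonds along its reacting path, the second reaction has two double bonds there. The first reaction has a hydroxyl group, the second has none. The new bond of the first reaction joins nitrogen to carbon, the new bond of the second joins nitrogen to nitrogen. The drawings differ in further ways, and I do not try to name them all.

I sort the pair by what goes in and what comes out: the first reaction's one reactant molecule ends as two molecules, the second reaction's stays one; in neither is a hydrogen among the atoms whose bonds form or break.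

Now I need energies. All barriers here stand at ωB97M-V/def2-TZVP on geometries from B3LYP-D3(BJ)/def2-SVP in the gas phase; each barrier is counted from the minimum at the reactant end of the path. Temperature 298.15 K; zero-point and thermal terms from a frequency calculation at B3LYP-D3(BJ)/def2-SVP. For the first reaction, in kcal/mol: 77.2 in electronic energy, 74.3 with zero-point energy, 74.0 as an enthalpy, 75.1 as a free energy (harmonic, 1 atm), 74.8 as a free energy (low modes after Grimme, 1 M). The second reaction's barrier in kcal/mol: electronic energy 73.5; with zero-point energy 71.9; enthalpy 71.3; free energy (harmonic, 1 atm) 72.7; free energy (low modes after Grimme, 1 M) 72.7. A move of the standard state from 1 atm to 1 M changes neither free-energy barrier: one species goes in and one saddle point comes out in each reaction. What is left of the last step once the standard state is set aside, about -0.4 in the first reaction and about -0.1 kcal/mol in the second, is the low modes' treatment after Grimme.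

Back to my opening question on the fragmentation and the ring closure: in electronic energy the first reaction's barrier is the higher by 3.7 kcal/mol, in free energy (low modes after Grimme, 1 M) by 2.1 kcal/mol: the gap has shrunk by 1.6 kcal/mol. For the fragmentation and the ring closure in turn, adding zero-point energy moves the first reaction's barrier by -2.9 and the second reaction's by -1.6 kcal/mol: the first reaction's step is the lower by 1.3 kcal/mol. Among the vibrations of the two chains, above 2,500 cm-1 the first reaction has twelve modes in the reactant and twelve at the saddle point, the second eight and eight; in both the first count equals the number of bonds to hydrogen atoms. For the fragmentation and for the ring closure, of the two zero-point steps the modes above 2,500 cm-1 give -0.1 in the first reaction and -0.4 kcal/mol in the second, about the same; all other modes together give -2.8 and -1.2 kcal/mol. Between a fragmentation and a ring closure, the zero-point step is the lower for the reaction whose molecule ends as more, as in 62 of 100 pairs of this kind. Where does the fragmentation through a ring of four stand among its kin? The first reaction's zero-point step, -2.9 kcal/mol, lies between the first and the last tenth of the 518 reactions in which one molecule ends as more, with no hydrogen among the atoms whose bonds form or break, whose changing bonds close a ring of four: median -2.6, first and last tenth -3.6 and -1.6 kcal/mol. For the closure of the ring of nitrogens and carbons, -1.6 kcal/mol is the second reaction's zero-point step; the 2,376 reactions in which one molecule stays one, with no hydrogen among the atoms whose bonds form or break, whose changing bonds close a ring of four, have a median of -1.7, with the first tenth at -3.2 and the last at -0.7 kcal/mol: it lies between the two tenths.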